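Do the two new ring bonds close in step here, or does one of them run ahead? The step as drawn: `[CH:2]#[N+:5][CH2-:6].FC(F)[C:3](C1CC1)=[O:8]>>FC(F)[C@@:3]1(C2CC2)[CH:2]=[N:5][CH2:6][O:8]1`. As drawn, from left to right, this step is a 1,3-dipolar cycloaddition of a nitrile ylide to a carbonyl group. Partner A is `[CH:2]#[N+:5][CH2-:6]`, which bears C2, N5 and C6, and partner B is `[O:8]=[C:3](C(F)F)C1CC1`, which bears C3 and O8.

Reading the structures, partner A first: C2 is a terminal carbon with one hydrogen, triple-bonded to the positively charged N5, and N5 is joined to C6, a methylene end with the formal negative charge. In partner B, C3 is the carbonyl carbon, double-bonded to O8, and it carries a difluoromethyl group and a cyclopropyl ring. Two bonds form, C2-C3 and C6-O8, while C2-N5 drops to a double bond and C3-O8 drops to a single bond. So C2 goes to the carbonyl carbon and C6 goes to the carbonyl oxygen. The product is a five-membered ring with one nitrogen and one oxygen in it. Both substituents stay on C3, which ends with four single bonds, and they stand outside the new ring. Still open: how far has each new bond come at the saddle point, which partner hands over electrons, what does bending the partners cost, and how high is the barrier?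

Bond orders are Wiberg bond orders in the IAO basis and charges are IAO charges, at B3LYP-D3(BJ)/def2-SVP. The optimised saddle point has 2.07 Å for C2-C3 and 2.48 Å for C6-O8 at the transition state. Compare C2-C3 at 1.52 Å at the product end of the path and C6-O8 at 1.43 Å. In bond order, the bond order of C6-O8 at the transition state, 0.16, is smaller than that of C2-C3, 0.38. As for progress, C2-C3 stands at 37% of its change in bond order at the transition state, and C6-O8 stands at 16% of its change in bond order. Which bond runs ahead, then? Along the path C6-O8 lags behind C2-C3, with a synchronicity of 0.60 at the transition state. The carbonyl bond, which has to end as a single bond, has a bond order of 1.55 for C3-O8 at the transition state, and N5-C6, drawn single on both sides, shows a bond order of 1.59 for N5-C6. Where between the two ends does this structure lie? The saddle point is early, and along the path the bonds change in one stage.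

Which partner hands over electrons? Partner A has given up 0.31 e of charge at the transition state, and partner B has taken up 0.31 e of charge at the transition state. On the orbital side, the gap from the HOMO of partner A to the LUMO of partner B at B3LYP-D3(BJ)/def2-SVP, 4.4 eV, is smaller than the gap from the HOMO of partner B to the LUMO of partner A at B3LYP-D3(BJ)/def2-SVP, 7.0 eV.

For the energies, the level is ωB97M-V/def2-TZVP//B3LYP-D3(BJ)/def2-SVP in the gas phase and the energies are given in electronic energy, unless something else is named; a barrier is counted from the complex of the two partners. How high is the climb? The calculation gives a 4.2 kcal/mol barrier in electronic energy above the complex of the two partners at ωB97M-V/def2-TZVP//B3LYP-D3(BJ)/def2-SVP in the gas phase. And the price of bending each partner into its saddle-point shape? The electronic distortion energy of partner A at B3LYP-D3(BJ)/def2-SVP in the gas phase, 9.6 kcal/mol, and that of partner B, 9.7 kcal/mol, are about the same. Set against that stands an electronic interaction energy of -21.5 kcal/mol between the two distorted partners at the transition state at B3LYP-D3(BJ)/def2-SVP in the gas phase. Where does the step end? The closed ring comes out with a -54.8 kcal/mol reaction energy in electronic energy between the minima at the two ends of the path at ωB97M-V/def2-TZVP//B3LYP-D3(BJ)/def2-SVP in the gas phase.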